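On seeing the structures, the forecaster thought of a hydrogen that has to cross a single carbon. The starting amidine is `[H]/N=C(/NC)C(C)C`, with labels `[H]/N=[C:7](/[NH:1]C)[CH:3](C)C`. As drawn, N1 carries H1 and a methyl group, C3 is the central carbon of the isopropyl group, and both N1 and C3 are bonded to C7. The products are propane, `C[CH2:3]C`, and the cumulated fragment `C[N:1]=[C:7]=N`. To get there, N1-H1 breaks, C3-C7 breaks and C3-H1 forms. In the drawn structures N1-C7 rises to a double bond.

What would somebody with only these drawings say about the saddle point? The forecaster reasoned that the reacting atoms would close a small ring of N1, C7, C3 and H1. It reasoned that the hydrogen would have to bridge two atoms that stand apart, and that the orbitals could align only poorly in such a ring. The barrier was therefore expected to be that of a thermal extrusion of a small alkane from an imine-like precursor. The forecaster thought that the energy balance of the step would do nothing much to ease this. For the geometry, the forecaster pictured a partly broken bond from nitrogen to hydrogen and a partly made bond from carbon to hydrogen. The hydrogen was expected to stay closer to the nitrogen it leaves than to the carbon it joins. The transition state should then lie midway between the two ends of the path.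

What has to be known before any of this can be weighed? To begin with, where the hydrogen sits. At the outset the optimised structure has an N1-H1 distance of 1.01 Å at the reactant end of the path, and the saddle point shows an N1-H1 distance of 1.34 Å at the transition state. On this length, the forecast of 1.30 Å for N1-H1 is 0.04 Å shorter than the calculated value and counts as a hit.

How close has the hydrogen come to its new partner? The same geometry has a C3-H1 distance of 1.36 Å, against a C3-H1 distance of 1.10 Å at the product end of the path. The blind forecast of 1.55 Å for C3-H1 at the transition state is 0.19 Å longer than the calculated value.

The third side of the ring is the bond between the two carbons. It goes from a C3-C7 distance of 1.53 Å at the reactant end of the path to a C3-C7 distance of 2.03 Å at the transition state.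

Lengths alone do not tell how far each bond has changed, and for that a second measure is needed: by bond order is meant the Wiberg bond order in the IAO basis, by charge the IAO charge, at B3LYP-D3(BJ)/def2-SVP. Counted this way, N1-H1 has made 62% of its change in bond order at the transition state, and C3-C7 has made 58% of its change in bond order. For the new bond, C3-H1 has made 37% of its change in bond order. The bond that only changes its order appears with a bond order of 1.49 for N1-C7. Averaged, the three forming and breaking bonds have made 52% of their change in bond order on average. As to the place of the saddle point along the path, the blind forecast that the transition state would be central holds: the saddle point is central.

What remains is the height, and a height needs a convention: the level is ωB97M-V/def2-TZVP//B3LYP-D3(BJ)/def2-SVP in the gas phase and the energies are given in electronic energy, unless something else is named; a barrier is counted from the minimum at the reactant end of the path. Between the ends of the path the calculation finds a 22.5 kcal/mol reaction energy in electronic energy between the minima at the two ends of the path at ωB97M-V/def2-TZVP//B3LYP-D3(BJ)/def2-SVP in the gas phase. The climb to the ring of four atoms comes out as a 96.7 kcal/mol barrier in electronic energy above the minimum at the reactant end of the path at ωB97M-V/def2-TZVP//B3LYP-D3(BJ)/def2-SVP in the gas phase. Set against this number, the blind forecast of 66.0 kcal/mol for the barrier in electronic energy above the minimum at the reactant end of the path at ωB97M-V/def2-TZVP//B3LYP-D3(BJ)/def2-SVP in the gas phase lies 30.7 kcal/mol under the calculated value.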